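How high is the barrier when an amide turns about the bond between its carbonyl carbon and its nitrogen? Before you reach for any figure, turn to the drawing. Here is case A, `[NH:5]([C:1](COc1ccc(Cl)cc1)=[O:4])[c:2]1c([nH]c2ccccc21)-c1ccccc1`, and here is case B, `c1nccc[c:8]1[NH:9][C:10](=[O:6])[C@H:11]1N(CCC(C)C)N=NC1=[O:7]`. The step, each time, is a turn around the bond from carbon to nitrogen of an N-aryl amide. In both drawings you find the same core: a carbonyl carbon bonded to a nitrogen, and that nitrogen holds a hydrogen and an aromatic ring carbon. A neural network potential named OrbMol v2 gave both energies and geometries. The drawings part at the atoms around that core. In case A, C1 carries a methylene group, and an ether oxygen leads from it to a chlorophenyl ring; N5 sits on C2, a carbon of an indole whose neighbouring ring carbon carries a phenyl group. In case B, C10 sits on C11, a stereocentre in a ring with adjacent nitrogens that also holds the carbonyl with O7, and an isopentyl chain hangs on a ring nitrogen; N9 sits on C8 of a pyridine ring.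

Now follow case A through its turn. Which neighbour faces O4? The side of O4 of case A is held by H5 before the turn and by C2 after the turn. What does the axis do? C1-N5 of case A goes from 1.37 Å before the turn to 1.45 Å in the transition state and to 1.37 Å after the turn. How much energy does the turn cost? Barriers count from the first minimum, as gas-phase electronic energy. On that scale you reach a saddle point 14.8 kcal/mol above the start for case A. Each barrier comes from one starting conformer only. Counted from the start, the final form of case A is 1.2 kcal/mol higher. The potential was trained to match ωB97M-V with def2-TZVPD.

Now take the second drawing. Which neighbour faces O6? The side of O6 of case B is held by C8 before the turn and by H9 after the turn. C10-N9 of case B goes from 1.35 Å before the turn to 1.43 Å in the transition state and to 1.36 Å after the turn. What about the ring carbonyl bonded to C11? Watch its oxygen against the hydrogen on N9. The contact H9···O7 of case B reads 4.2 Å in the transition structure, against 2.0 Å before the turn and 4.4 Å after the turn. Does anything else move? C11-C10 of case B turns as well on the way, and the group joined through N9-C8 of case B turns as well. Here the calculation shows a barrier of 21.1 kcal/mol for case B. A single saddle point was computed for each molecule, and more may exist. Counted from the start, the final form of case B is 6.7 kcal/mol higher. The molecules differ in more than the groups beside the axis. Now put the two saddle points side by side. From case A to case B the barrier goes up by 6.3 kcal/mol.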